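When a molecule with two reactive ends meets a double bond with two different ends, how do I work out which way round the ring closes, and what does the calculation say here?

Both paths start from the same two molecules, `C[C:1]#[N+:2][CH2-:7]` and `CCC/[CH:3]=[CH:6]\C`, and what differs between them is which end of one meets which end of the other. Let us read the structures slowly, atom by atom. The charged molecule is a chain of three heavy atoms that we care about: C1, which carries a methyl group, then N2, then the methylene end C7. N2 has the formal positive charge and a triple bond to C1, and C7 has the formal negative charge. The atoms at the two ends of this chain, C1 and C7, are the ones that take up new bonds. The other molecule has a double bond between C3, which carries the propyl group, and C6, which carries a methyl group.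

That gives two ends on each side, and two ways of pairing them. Path 1 is drawn as `C[C:1]#[N+:2][CH2-:7].CCC/[CH:3]=[CH:6]\C>>CCC[C@H:3]1[CH2:7][N:2]=[C:1](C)[C@H:6]1C`. Here C1-C6 forms and C7-C3 forms, and the propyl group ends up on the ring carbon joined to the methylene carbon. Path 2 is drawn as `C[C:1]#[N+:2][CH2-:7].CCC/[CH:3]=[CH:6]\C>>CCC[C@H:3]1[C:1](C)=[N:2][CH2:7][C@H:6]1C`. Here the pairing is crossed: C1-C3 forms and C7-C6 forms, and the carbon with the propyl group is joined to C1. In either path, C6-C3 drops to a single bond and C1-N2 drops to a double bond. The product of each path has a five-membered ring with one nitrogen in it.

So three things are open. How far have the new bonds come at each transition state, and does one of a pair run ahead of its partner? How high is each barrier? And what, if anything, sets the two transition states apart?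

We need a yardstick for progress along a bond, and for charge: the bond orders are of Wiberg's kind, in the IAO basis and the charges are IAO charges, at B3LYP-D3(BJ)/def2-SVP. Now follow path 1 to its saddle point, where the two new bonds are C1-C6 and C7-C3. In the calculation, at the transition state of path 1, C1-C6 and C7-C3 are about equally far along. Path 2 has its crossed pair to inspect in the same way, and there at the transition state of path 2, C1-C3 and C7-C6 are about equally far along. How far along the whole journey do these saddle points stand? The optimised structures answer this one: the transition state is early in both paths.

Next come the heights, and for these we need the ground rules: here the level is ωB97M-V/def2-TZVP//B3LYP-D3(BJ)/def2-SVP in the gas phase, energies are told in electronic energy and a barrier is measured from the separated molecules, save where something else is named. Computed this way, the barrier in electronic energy above the separated molecules at ωB97M-V/def2-TZVP//B3LYP-D3(BJ)/def2-SVP in the gas phase on path 2, 8.8 kcal/mol, and that on path 1, 8.9 kcal/mol, are about the same. Stated as a gap, the barrier in electronic energy above the separated molecules at ωB97M-V/def2-TZVP//B3LYP-D3(BJ)/def2-SVP in the gas phase of path 1 and that of path 2 lie 0.1 kcal/mol apart, which counts as about the same. For the verdict, path 2 and path 1 lie too close to name a winner.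

What, then, can we say about the two transition states side by side? Start with the broad measures: the two paths are about the same in the mean share of their change in bond order that the two forming bonds have made, the charge on C1, the charge on C7 and the synchronicity, all at the transition state. That leaves the two carbons of the old double bond, and these play swapped parts in the two paths. In path 1, C6 meets C1 and C3 meets C7. The calculation places -0.14 e on C6 at the transition state of path 1 and -0.17 e on C3. In path 2, C3 meets C1 and C6 meets C7. Here the values are -0.15 e on C3 at the transition state of path 2 and -0.17 e on C6.

Beyond the saddle points lie the two ring products, `CCC[C@H]1CN=C(C)[C@H]1C` and `CCC[C@H]1C(C)=NC[C@H]1C`. For these, the reaction energy in electronic energy between the separate, relaxed molecules of the two sides at ωB97M-V/def2-TZVP//B3LYP-D3(BJ)/def2-SVP in the gas phase on path 2, -77.4 kcal/mol, and that on path 1, -77.2 kcal/mol, are about the same. One further pair of barriers is there for you to set beside the ones you have seen: the barrier in electronic energy above the separated molecules at B3LYP-D3(BJ)/def2-SVP in the gas phase on path 2, 6.0 kcal/mol, and that on path 1, 6.3 kcal/mol, are about the same.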